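`[H]/N=[C:5](\C)[CH2:4]C[C:6](O)=[O:9]`

Look at the bonds to be made and broken among C4, C5, C6 and O9 in `[H]/N=[C:5](\C)[CH2:4]C[C:6](O)=[O:9]>>[H]/N=[C:5](\C)[O:9][C:6]1(O)C[CH2:4]1`. In this step a carbon-carbon bond forms, a carbon-oxygen bond forms, a carbon-carbon bond breaks and a carbon-oxygen double bond becomes a single bond; the steps of its class, steps that start from one molecule, taken from two public data sets and computed anew, all share this pattern of bonds between the same elements. The class takes in which changing bonds share an atom and leaves out all else in a structure; in size the members go up to 10 non-hydrogen atoms. What is the starting molecule? It is an open-chain carboxylic acid: C6 carries a hydroxyl group and the doubly bonded O9, and a methylene group links C6 to the methylene carbon C4. C4 is bonded to C5, the carbon of an imine, which bears a methyl group and a double bond to a nitrogen that carries one hydrogen. Which bond goes where? C4-C6 forms between two carbons that a methylene group separates in the chain. C5-O9 forms, joining the imine carbon to the carbonyl oxygen. C4-C5 breaks, and C6-O9 drops to a single bond. At the saddle point C4, C5, O9 and C6 form a ring of four atoms. What do you have in the product? It holds a new ring of three carbons: C4, C6 and the methylene carbon between them. C6 now bears the hydroxyl group and O9, and O9 bridges C6 to C5, which now bears O9 in place of C4. The geometries come from B3LYP-D3(BJ)/def2-SVP; the barriers, electronic energies in the gas phase, count from the minimum at the reactant end of the path. -1.0 kcal/mol: by so much this step's barrier moves from B3LYP/def2-SVP, 97.1 kcal/mol, to B3LYP-D3(BJ)/def2-SVP, 96.1 kcal/mol. Over 119 steps of the class, computed alike, that change has a median of -0.1 kcal/mol; its middle eight tenths run from -1.0 kcal/mol to +0.4 kcal/mol: this step lies at the lower edge of that span. A small median move, -0.1 kcal/mol: the allowance is what to mind; the barrier at B3LYP-D3(BJ)/def2-SVP of a next step computed alike is estimated by its barrier at B3LYP/def2-SVP with the class's median added, give or take 0.9 kcal/mol: it held in eight of ten or more of these steps. With nothing added this step's barriers at B3LYP/def2-SVP and at B3LYP-D3(BJ)/def2-SVP lie 1.0 kcal/mol apart; with the median added the sum reads 97.0 kcal/mol and misses by 0.9 kcal/mol: within the allowance. This step is itself among the 119 steps counted.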